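Start with what is drawn. The bromo member, with its labels, is `Br[c:4]1o[cH:6][cH:9][cH:7]1.c1coc(C[CH:8]=[O:3])c1>>Br[C@@:4]12O[C@@H:6]([CH:9]=[CH:7]1)[C@H:8](Cc1ccco1)[O:3]2`. In the furan `Br[c:4]1[cH:7][cH:9][cH:6]o1` the bromine sits on C4, next to the ring oxygen, and C6, the other carbon beside that oxygen, carries a hydrogen. The aldehyde `[O:3]=[CH:8]Cc1ccco1` brings C8 and O3, the two atoms of its carbonyl group, and its own furan ring hangs on the methylene next to C8. Two bonds form: C6-C8 and C4-O3. The carbonyl C8-O3 drops to a single bond, and C9-C7 rises to a double bond. The ethyl member changes one thing: `CC[c:4]1[cH:7][cH:9][cH:6]o1` has an ethyl group in place of the bromine, and the aldehyde stays as it was. The group that varies stands on C4, an atom that gains a bond.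

From these structures the forecaster reasoned that C6 would attack the carbonyl carbon C8 and that positive charge would then gather at C4. Whatever steadied that charge should bring the barrier down. The ethyl group was thought to be a mild donor that would steady the charge on the spot. The forecaster argued that bromine would pull electrons from a carbon that was turning electron-poor. The forecaster expected the ethyl member to have the lower barrier, and it guessed a size for the gap too.

Unless something else is named, barriers are counted from the separated molecules and given in electronic energy, in the gas phase, at ωB97M-V/def2-TZVP//B3LYP-D3(BJ)/def2-SVP. The blind forecast that the ethyl member would have the lower barrier holds: the barrier in electronic energy above the separated molecules at ωB97M-V/def2-TZVP//B3LYP-D3(BJ)/def2-SVP in the gas phase for the bromo member, 22.8 kcal/mol, is higher than that for the ethyl member, 19.7 kcal/mol. As to the size of the gap, the blind forecast of 2.5 kcal/mol for the gap by which the ethyl member would lie below the other, both barriers taken in electronic energy above the separated molecules at ωB97M-V/def2-TZVP//B3LYP-D3(BJ)/def2-SVP in the gas phase, came out 0.6 kcal/mol too small, which counts as a hit. In the calculation, the barrier in electronic energy above the separated molecules at ωB97M-V/def2-TZVP//B3LYP-D3(BJ)/def2-SVP in the gas phase of the bromo member lies 3.1 kcal/mol above that of the ethyl member.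

Now the transition states. Charges are IAO charges and bond orders are Wiberg bond orders in the IAO basis, at B3LYP-D3(BJ)/def2-SVP. The group stands on C4. The bond to ask about is C4-O3, set against C6-C8. At the transition state of the ethyl member, C4-O3 is less advanced than C6-C8, and at the transition state of the bromo member, C6-C8 is further along than C4-O3. On the substituted carbon itself, the charge on C4 at the transition state of the bromo member, 0.21 e, is more negative than that at the transition state of the ethyl member, 0.33 e. Across the rest of the reacting atoms, the two members are about the same in the mean share of their change in bond order that the two forming bonds have made, the charge on C6, the charge on C8, the charge on O3 and the synchronicity, all at the transition state. As for the place of the saddle point on the path, the transition state is central in both members. At the far end of the step, the reaction energy in electronic energy between the separate, relaxed molecules of the two sides at ωB97M-V/def2-TZVP//B3LYP-D3(BJ)/def2-SVP in the gas phase for the ethyl member, -3.7 kcal/mol, and that for the bromo member, -3.1 kcal/mol, are about the same. For a second look at the same pair, the barrier in electronic energy above the separated molecules at B3LYP-D3(BJ)/def2-SVP in the gas phase for the ethyl member, 18.1 kcal/mol, is lower than that for the bromo member, 21.1 kcal/mol.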